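What do the bonds that form and break in the step below look like at its saddle point, and what does that saddle point cost? The reaction reads `Cc1cccc(C)c1N1C(=O)C[N@+:2]([CH2:4][CH:7]=[CH2:8])([O-:9])C2(CCN(C)CC2)C1=O>>C1CN(CCC12C(=O)N(c1c(C)cccc1C)C(C[N:2]2[O:9][CH2:8][CH:7]=[CH2:4])=O)C`. In kind, the step is a [2,3]-sigmatropic shift of an N-allyl amine oxide.

Set the two sides against each other and one bond forms, C8-O9, while one breaks, C4-N2. The drawn bonds of the three-carbon chain change as well: C7-C4 becomes double and C8-C7 turns into a single bond. In the reactant, N2 carries a formal positive charge and O9 a formal negative charge, and O9 is bonded to N2 alone. C8 is a terminal methylene carbon and bears no other group. Besides O9 and C4, N2 bears a ring methylene group and a quaternary ring carbon. That quaternary carbon is shared by two rings and is bonded to a carbonyl group. Each of these two rings has six members. One holds both carbonyl groups and a nitrogen with a dimethylphenyl group on it; the other holds a nitrogen with a methyl group.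

How long are the forming and breaking bonds at the transition state? The calculation places them at 2.00 Å for C8-O9 and 2.01 Å for C4-N2 in the transition structure. Beside these stand C4-N2 at 1.52 Å in the path's first minimum and C8-O9 at 1.43 Å at the product end.

In what follows, the bond orders are Wiberg values, by GFN2-xTB. What bond orders go with these lengths, and what do the three chain carbons show? The forming and breaking bonds appear as C8-O9 with a bond order of 0.40 at the saddle point and C4-N2 with a bond order of 0.36. The chain carries C7-C4 with a bond order of 1.46 and C8-C7 with a bond order of 1.46.

That leaves the cost of the step. As for the energies, the scale is gas-phase electronic energy, from the minimum on the reactant side, where nothing else is named. Both energies and geometries are those of OrbMol v2, a neural network potential. How high is the saddle point? This step has a barrier that comes to 20.2 kcal/mol. And where does the product lie? In the product, O9 is bonded to both N2 and C8. For this step the computation gives a reaction energy that comes to -17.3 kcal/mol from one end of the path to the other. The path was followed from one starting conformer. The potential approximates ωB97M-V in def2-TZVPD. A fit to DFT on steps of this kind lowered the energy of the saddle point by three tenths of a kcal/mol.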